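Which bonds have to be made and broken in `CO/[CH:1]=[CH:5]/[CH:8]=[CH2:9].O=C[C:2]#[C:4]c1ccccc1>>CO[C@H:1]1[CH:5]=[CH:8][CH2:9][C:2](C=O)=[C:4]1c1ccccc1`? Two bonds form, C9-C2 and C1-C4, one at each end of the four-carbon chain C1, C5, C8, C9. That chain belongs to the diene `[CH2:9]=[CH:8]/[CH:5]=[CH:1]/OC`, with its methoxy group on C1. No bond has to break outright. What happens to the bonds already there? C5-C1 drops to a single bond, and so does C9-C8. C8-C5 rises to a double bond. C2-C4, the triple bond of the alkyne `O=C[C:2]#[C:4]c1ccccc1`, drops to a double bond. And what do you hold at the end? A six-membered ring, `CO[C@H:1]1[CH:5]=[CH:8][CH2:9][C:2](C=O)=[C:4]1c1ccccc1`, with C1, C5, C8, C9, C2 and C4 in it; the methoxy group stays on C1, the aldehyde group on C2 and the phenyl ring on C4.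

The step drawn here, read from left to right, is a Diels-Alder reaction with an alkyne as the dienophile. Turning an acyl group about its bond to the alkyne carbon can give more than one saddle point, and only one of them is given here, so its barrier is not shown to be the lowest; a check of eight reactions of amide, aldehyde, trifluoromethyl ketone and diester alkynes (b3lyp-d3bj with def2-svp, up to five starts each) found two to four, the two lowest about the same in height on six, close on two.

Now take the one saddle point we have. The calculation located it, along with the minima on both sides, at B3LYP-D3(BJ)/def2-SVP. At that saddle point the reacting atoms form a ring of six atoms. Every other level you meet below is a single point on those same geometries. How high is the barrier at the geometry's own level? And how far does the number differ from level to level while the structures stay as they are? Those two questions are open, so let us take them in turn. What follows is electronic energy at B3LYP-D3(BJ)/def2-SVP in the gas phase, with each barrier counted from the separated molecules, wherever nothing else is named.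

Start with the shifts, and keep the basis set for the moment while you change the functional. Going from B3LYP-D3(BJ)/def2-SVP to ωB97X-D/def2-SVP//B3LYP-D3(BJ)/def2-SVP, in electronic energy in the gas phase, raises the barrier, counted from the separated molecules, by 4.7 kcal/mol. What if you keep that functional and change the basis set? Going from B3LYP-D3(BJ)/def2-SVP to ωB97X-D/6-311+G(d,p)//B3LYP-D3(BJ)/def2-SVP, in electronic energy in the gas phase, raises the barrier, counted from the separated molecules, by 7.5 kcal/mol. One more level is left to try, and it carries a third basis set. Going from B3LYP-D3(BJ)/def2-SVP to B3LYP/6-31G(d)//B3LYP-D3(BJ)/def2-SVP, in electronic energy in the gas phase, raises the barrier, counted from the separated molecules, by 12.1 kcal/mol (this shift includes the effect of dropping the dispersion correction).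

Now for the barriers themselves, in the same order. You begin with a barrier that comes to 10.4 kcal/mol above the separated molecules, in electronic energy at B3LYP-D3(BJ)/def2-SVP in the gas phase. Next comes a barrier that comes to 15.1 kcal/mol above the separated molecules, in electronic energy at ωB97X-D/def2-SVP//B3LYP-D3(BJ)/def2-SVP in the gas phase. Then you read a barrier that comes to 17.9 kcal/mol above the separated molecules, in electronic energy at ωB97X-D/6-311+G(d,p)//B3LYP-D3(BJ)/def2-SVP in the gas phase. The series closes with a barrier that comes to 22.5 kcal/mol above the separated molecules, in electronic energy at B3LYP/6-31G(d)//B3LYP-D3(BJ)/def2-SVP in the gas phase.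

What about the two ends of the step, the separated reactants and the ring product? Take the same four levels once more. You begin with a -59.8 kcal/mol reaction energy between the separate, relaxed molecules of the two sides, in electronic energy at B3LYP-D3(BJ)/def2-SVP in the gas phase. Next comes a -66.3 kcal/mol reaction energy between the separate, relaxed molecules of the two sides, in electronic energy at ωB97X-D/def2-SVP//B3LYP-D3(BJ)/def2-SVP in the gas phase. Then you read a -60.7 kcal/mol reaction energy between the separate, relaxed molecules of the two sides, in electronic energy at ωB97X-D/6-311+G(d,p)//B3LYP-D3(BJ)/def2-SVP in the gas phase. The series closes with a -47.9 kcal/mol reaction energy between the separate, relaxed molecules of the two sides, in electronic energy at B3LYP/6-31G(d)//B3LYP-D3(BJ)/def2-SVP in the gas phase.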